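Which groups sit on the reacting atoms? The drawing tells that much: `COc1cccc([C:6]#[N+:5][O-:8])c1.CO[C:1]#[CH:9]>>COc1cccc(-[c:6]2[n:5][o:8][c:1](OC)[cH:9]2)c1`. On the left, C6 carries a benzene ring, and that ring bears a methoxy group of its own. C6 is triply bonded to N5, which has a formal positive charge, and N5 is bonded to O8, which has a formal negative charge. In the partner, C1 carries a methoxy group directly, while C9 carries a hydrogen. The two carbons C1 and C9 share a triple bond. Two bonds must form: C6-C9 and O8-C1. The oxygen end thus meets the alkyne carbon with the methoxy group, and the carbon end meets the one with the hydrogen. In the product, C6, N5, O8, C1 and C9 make up a ring of five atoms.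

The step drawn here, read from left to right, is a 1,3-dipolar cycloaddition of a nitrile oxide to an alkyne.

The drawing stops there. How high is the barrier to this step? How much energy separates the two sides? And what has to be known about each answer before it can be quoted? Its level, to begin with. The saddle point and the minima on both sides were optimised at B3LYP-D3(BJ)/def2-SVP, and every other level named below is a single point on those geometries.

What follows is electronic energy at B3LYP-D3(BJ)/def2-SVP in the gas phase, with each barrier counted from the separated molecules, wherever nothing else is named.

Start with the level of the geometries themselves. For the climb to the saddle point, the calculation finds a barrier that comes to 8.2 kcal/mol in electronic energy above the separated molecules at B3LYP-D3(BJ)/def2-SVP in the gas phase. For the two sides, the same level supplies a reaction energy of -90.7 kcal/mol in electronic energy between the separate, relaxed molecules of the two sides at B3LYP-D3(BJ)/def2-SVP in the gas phase.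

What does another basis set make of the same structures? The single point with 6-31G(d) as its basis set comes next, and its result is a barrier that comes to 6.2 kcal/mol in electronic energy above the separated molecules at B3LYP-D3(BJ)/6-31G(d)//B3LYP-D3(BJ)/def2-SVP in the gas phase. How large is the shift, and in which direction? Going from B3LYP-D3(BJ)/def2-SVP to B3LYP-D3(BJ)/6-31G(d)//B3LYP-D3(BJ)/def2-SVP, in electronic energy in the gas phase, lowers the barrier, counted from the separated molecules, by 2.0 kcal/mol. The two sides, on this single point, are separated by a reaction energy of -94.7 kcal/mol in electronic energy between the separate, relaxed molecules of the two sides at B3LYP-D3(BJ)/6-31G(d)//B3LYP-D3(BJ)/def2-SVP in the gas phase.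

One basis set remains, and the same questions apply to it. The saddle point now stands at a barrier that comes to 10.8 kcal/mol in electronic energy above the separated molecules at B3LYP-D3(BJ)/def2-TZVP//B3LYP-D3(BJ)/def2-SVP in the gas phase. Against the level of the geometries, the shift is plain: going from B3LYP-D3(BJ)/def2-SVP to B3LYP-D3(BJ)/def2-TZVP//B3LYP-D3(BJ)/def2-SVP, in electronic energy in the gas phase, raises the barrier, counted from the separated molecules, by 2.6 kcal/mol. For the two sides, the last single point returns a reaction energy of -84.6 kcal/mol in electronic energy between the separate, relaxed molecules of the two sides at B3LYP-D3(BJ)/def2-TZVP//B3LYP-D3(BJ)/def2-SVP in the gas phase.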